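Read the drawing from the reacting atoms outward: a ketone carbonyl stands next to a ketene, and a methyl group stands on one end of a triple bond: `Fc1cc(F)cc([C:10]([CH:7]=[C:3]=[O:2])=[O:5])c1.C[C:9]#[CH:4]>>C[c:9]1[o:5][c:10](-c2cc(F)cc(F)c2)[cH:7][c:3](=[O:2])[cH:4]1`. The step drawn here, read from left to right, is a [4+2] cycloaddition of an alpha-oxoketene with an alkyne to a 4H-pyran-4-one.

The oxoketene is `[O:2]=[C:3]=[CH:7][C:10](=[O:5])c1cc(F)cc(F)c1`. Its ketone carbon C10 carries O5 and a phenyl ring with two fluorine atoms, both meta to the point where that ring joins C10. C10 is also bonded to C7, a carbon with one hydrogen, and C7 is double-bonded to the ketene carbon C3, which carries O2. The alkyne is propyne, `[CH:4]#[C:9]C`: C9 carries the methyl group, and C4, the other end of the triple bond, carries one hydrogen. The product is `Cc1cc(=O)cc(-c2cc(F)cc(F)c2)o1`, a single molecule that holds the atoms of both partners. Its new ring has six members, one oxygen and five carbons.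

Two bonds form: O5-C9 joins the ketone oxygen to the alkyne carbon with the methyl group, and C3-C4 joins the ketene carbon to the alkyne carbon with the hydrogen. No pair of bonded atoms comes apart. Inside the oxoketene, C10-C7 rises to a double bond, O5-C10 drops to a single bond, and C7-C3 drops to a single bond. C9-C4, a triple bond in the alkyne, is a double bond in the product. In the new ring, O5 lies between C9 and C10, and C3 lies between C4 and C7.

Reaction energies are differences between the separate, relaxed molecules of the two sides; the comparison is of electronic energies in the gas phase; the geometries come from B3LYP-D3(BJ)/def2-SVP and stay the same at both levels. From B3LYP-D3(BJ)/def2-SVP to ωB97M-V/def2-TZVP this step's reaction energy goes from -63.7 kcal/mol to -57.6 kcal/mol: the reaction energy shifts by +6.1 kcal/mol. In this class, with 277 steps counted, the same change of level shifts the reaction energy by +6.0 kcal/mol in the median, by +4.5 kcal/mol to +7.2 kcal/mol in eight of ten; among those counted, this step lies inside that span. With a further step of this class in hand, add 6.0 kcal/mol to its reaction energy at B3LYP-D3(BJ)/def2-SVP to estimate the one at ωB97M-V/def2-TZVP, usually to within 1.5 kcal/mol (how far the span above reaches from its median); it is the shift's spread that the margin measures: how near either level comes to the true value is another matter. On this step: -63.7 kcal/mol plus 6.0 kcal/mol gives -57.7 kcal/mol; the calculation at ωB97M-V/def2-TZVP has -57.6 kcal/mol; 0.1 kcal/mol apart, inside the margin.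

How often such an estimate holds was counted on some computed cases of the class; for further cases it may hold less often.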